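`[CuH:3]<-1<-2(<-[CH:1](=[CH2:2]2)C[C@@]2(/C(NC(=S)NC2=O)=N/[H])Cc2cc(OC)c(c(c2)OC)OC)<-[P](C)(CC[P]1(C)C)C`

Around Cu3 sit the hydride H3 and the alkene C1-C2, and that pair is the answer to your question about what reacts here. Take the step as drawn: `[CuH:3]<-1<-2(<-[CH:1](=[CH2:2]2)C[C@@]2(/C(NC(=S)NC2=O)=N/[H])Cc2cc(OC)c(c(c2)OC)OC)<-[P](C)(CC[P]1(C)C)C>>[Cu:3]<-1([CH2:2][CH2:1]C[C@]2(Cc3cc(OC)c(c(c3)OC)OC)/C(NC(NC2=O)=S)=N/[H])<-[P](C)(CC[P]1(C)C)C`

The ligands on Cu3 at the start include bis(dimethylphosphino)ethane. Arrows in the drawing mark atoms through which ligands lend electrons to the metal, and arrows from neighbouring carbons stand together for one side-on hold. Now look along the alkene. C2 is its end carbon and carries only hydrogens besides C1. C1 carries a methylene group that leads to a ring carbon. That ring holds two nitrogens and bears a thione, a carbonyl and an imine. The same ring carbon also carries a benzyl group with methoxy groups on its benzene ring, and it is a stereocentre.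

Which atoms move? As drawn, C1-H3 forms, and Cu3-H3 and Cu3-C1 break. The change drawn is an insertion of an alkene into a copper-hydrogen bond that leaves copper on the end carbon. Which way round does the hydrogen go on? The direction of addition was fixed by the drawing and not chosen by the calculation, and the direction with Cu3 on C1 is not told here. Did any other part of the molecule get a turn? No other reactive group of the molecule was tried. What spin does the complex carry? All three points were computed with paired spins, as a singlet.

The neural network potential OrbMol v2 supplied both geometries and energies; the potential was trained to reproduce ωB97M-V/def2-TZVPD, and geometries and energies carry a correction from a small network, which learned at that level from related steps but from none that leave copper on the end carbon. With that in hand, follow the shape point by point, taking the bonds on the metal first. Cu3-H3 passes from 1.59 Å at the outset to 1.60 Å at the top, and Cu3-C1 is 2.16 Å at the outset and 2.12 Å at the top. At the outset C1-C2 is 1.36 Å, at the top 1.43 Å. C1-H3 is 1.65 Å at the top. At the finish, Cu3 is bonded to C2 and to both phosphorus atoms, C1 carries the former H3, and the ring and benzyl group stand as they did in the first drawing. No bond lengths are given for the end, as too few were checked.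

That leaves the energies, the last thing to read. Energies are gas-phase electronic energy, counted from the first minimum. The path goes over a saddle point 12.6 kcal/mol above the start. A single initial conformer stands behind the barrier. The second minimum sits 13.1 kcal/mol below the first. Zero-point energy is left out of the electronic energies, and a hydrogen moves in this step.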